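Here is the step as drawn: `C[N-:9][N+:8]#[C:4]c1ccc([N+](=O)[O-])cc1.Cl[C:3]#[CH:6]>>C[n:9]1[n:8][c:4](-c2ccc([N+](=O)[O-])cc2)[c:3](Cl)[cH:6]1`. The methyl group sits on N9, which carries the formal negative charge. Next door, N8 carries the positive charge, and C4 bears the nitrophenyl ring. On the alkyne, chlorine sits on C3 and hydrogen sits on C6. Two bonds form, C4-C3 and N9-C6. The product is a five-membered ring that holds both nitrogens, with chlorine and the nitrophenyl ring on neighbouring carbons.

The step drawn here, read from left to right, is a 1,3-dipolar cycloaddition of a nitrile imine to an alkyne.

From these structures the forecaster reasoned that the step should be easy, with a dipole that distorts readily and a small alkyne partner. The forecaster judged that the nitrophenyl group and the chlorine would give a moderate electronic match. Setting C4 against the chlorine-bearing C3 was expected to cost a little, and that should push the barrier slightly up. Two pi bonds would be traded for two new sigma bonds, and an aromatic ring would form directly. A strongly downhill step was expected from that trade.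

Now the height of the climb. What follows is electronic energy at ωB97M-V/def2-TZVP on geometries from B3LYP-D3(BJ)/def2-SVP in the gas phase wherever nothing else is named, with each barrier counted from the separated molecules. The calculation finds a barrier of 6.8 kcal/mol in electronic energy above the separated molecules at ωB97M-V/def2-TZVP//B3LYP-D3(BJ)/def2-SVP in the gas phase. The blind forecast of 12.0 kcal/mol for the barrier in electronic energy above the separated molecules at ωB97M-V/def2-TZVP//B3LYP-D3(BJ)/def2-SVP in the gas phase was 5.2 kcal/mol too high.

The same saddle point can be quoted in other kinds of energy. Next comes a barrier of 7.4 kcal/mol in electronic energy with zero-point energy above the separated molecules at ωB97M-V/def2-TZVP//B3LYP-D3(BJ)/def2-SVP in the gas phase. The enthalpy of activation is the heat content of the saddle point minus that of the separated molecules, with zero-point and thermal energy included. That kind of energy gives a barrier of 6.8 kcal/mol in enthalpy above the separated molecules at ωB97M-V/def2-TZVP//B3LYP-D3(BJ)/def2-SVP in the gas phase. The figure a synthetic chemist tends to ask for is a barrier of 18.9 kcal/mol in free energy (harmonic, 1 atm) above the separated molecules at ωB97M-V/def2-TZVP//B3LYP-D3(BJ)/def2-SVP in the gas phase. The low modes come next, with a barrier of 19.3 kcal/mol in free energy (low modes after Grimme, 1 atm) above the separated molecules at ωB97M-V/def2-TZVP//B3LYP-D3(BJ)/def2-SVP in the gas phase. The standard state is the last choice of this kind, and here the calculation has a barrier of 17.0 kcal/mol in free energy (harmonic, 1 M) above the separated molecules at ωB97M-V/def2-TZVP//B3LYP-D3(BJ)/def2-SVP in the gas phase. Its partner for the low modes is a barrier of 17.4 kcal/mol in free energy (low modes after Grimme, 1 M) above the separated molecules at ωB97M-V/def2-TZVP//B3LYP-D3(BJ)/def2-SVP in the gas phase.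

Now the method, with the geometries left alone. With the saddle point and the minima on both sides kept as optimised at B3LYP-D3(BJ)/def2-SVP, the barrier in electronic energy above the separated molecules in the gas phase comes to 4.6 kcal/mol at B3LYP-D3(BJ)/def2-SVP, 10.3 kcal/mol at B3LYP/6-31G(d), 6.9 kcal/mol at B3LYP-D3(BJ)/def2-TZVP and 6.8 kcal/mol at ωB97M-V/def2-TZVP. Set against B3LYP-D3(BJ)/def2-SVP, B3LYP/6-31G(d)//B3LYP-D3(BJ)/def2-SVP raises the barrier, counted from the separated molecules, by 5.7 kcal/mol, both in electronic energy in the gas phase. In the same comparison, set against B3LYP-D3(BJ)/def2-SVP, B3LYP-D3(BJ)/def2-TZVP//B3LYP-D3(BJ)/def2-SVP raises the barrier, counted from the separated molecules, by 2.3 kcal/mol, both in electronic energy in the gas phase.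

Solvent comes last, through two continuum models for each of two solvents. Going from the gas phase to a conductor-like polarizable continuum model of acetonitrile at B3LYP-D3(BJ)/def2-SVP, in electronic energy, raises the barrier, counted from the separated molecules, by 1.5 kcal/mol. Going from the gas phase to the SMD (solvation model based on density) continuum model of acetonitrile at B3LYP-D3(BJ)/def2-SVP, in electronic energy, moves the barrier, counted from the separated molecules, by 0.7 kcal/mol, which counts as about the same. The second solvent gets the same two models. Going from the gas phase to a conductor-like polarizable continuum model of toluene at B3LYP-D3(BJ)/def2-SVP, in electronic energy, moves the barrier, counted from the separated molecules, by 0.8 kcal/mol, which counts as about the same. Going from the gas phase to the SMD (solvation model based on density) continuum model of toluene at B3LYP-D3(BJ)/def2-SVP, in electronic energy, moves the barrier, counted from the separated molecules, by 0.4 kcal/mol, which counts as about the same.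

Past the saddle point the ring closes and the path ends at `Cn1cc(Cl)c(-c2ccc([N+](=O)[O-])cc2)n1`. The step has a -114.8 kcal/mol reaction energy in electronic energy between the minima at the two ends of the path at ωB97M-V/def2-TZVP//B3LYP-D3(BJ)/def2-SVP in the gas phase. The geometry's own method has a -110.5 kcal/mol reaction energy in electronic energy between the minima at the two ends of the path at B3LYP-D3(BJ)/def2-SVP in the gas phase. The step also shows a -120.8 kcal/mol reaction energy in electronic energy between the separate, relaxed molecules of the two sides at ωB97M-V/def2-TZVP//B3LYP-D3(BJ)/def2-SVP in the gas phase. The blind forecast of -80.0 kcal/mol for the reaction energy in electronic energy between the separate, relaxed molecules of the two sides at ωB97M-V/def2-TZVP//B3LYP-D3(BJ)/def2-SVP in the gas phase was 40.8 kcal/mol too high.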